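Read off the drawing `C[C:3](C)=[S+:9][O-:2].CC(=O)[C:5]#[CH:7]>>CC(=O)[C:5]1=[CH:7][O:2][S:9][C:3]1(C)C`, two methyl groups sit on C3 and an acetyl group sits on C5, while C7 carries a hydrogen atom. As drawn, from left to right, this step is a 1,3-dipolar cycloaddition of a sulfine (a thiocarbonyl oxide) to an alkyne. Two molecules stand on the left. The sulfine has a formal positive charge on S9 and a formal negative charge on O2; C3 is doubly bonded to S9, and O2 is singly bonded to S9. C3 bears no hydrogen atom. The alkyne is a methyl ketone whose carbonyl carbon is attached to C5, and C7 is its terminal carbon, joined to C5 by a triple bond. One molecule stands on the right, with no formal charge on any atom and a five-membered ring made of C3, S9, O2, C7 and C5. Two bonds form and none breaks: C3-C5 joins the carbon of the sulfine to the inner alkyne carbon, and O2-C7 joins the oxygen of the sulfine to the terminal alkyne carbon. C3-S9 drops to a single bond. C5-C7 is a double bond in the product. Both levels are run on one set of geometries, from B3LYP-D3(BJ)/def2-SVP; each reaction energy is taken between the separate, relaxed molecules of the two sides; the comparison is of electronic energies in the gas phase. The reaction energy of this step is -68.0 kcal/mol at B3LYP-D3(BJ)/def2-SVP, -48.7 kcal/mol at B3LYP-D3(BJ)/def2-TZVP, a shift of +19.3 kcal/mol. For this class (679 counted steps), the shift has its median at +19.0 kcal/mol; +17.7 kcal/mol to +20.7 kcal/mol holds eight of ten; among those counted, this step lies inside that span. As to a further step of the class, its reaction energy at B3LYP-D3(BJ)/def2-SVP plus 19.0 kcal/mol stands for the one at B3LYP-D3(BJ)/def2-TZVP, allowing 1.7 kcal/mol (how far that span reaches from its median); such a margin covers the move from one level to the other and says nothing of the error left at the second. This step by the rule: -68.0 kcal/mol plus 19.0 kcal/mol comes to -49.0 kcal/mol; at B3LYP-D3(BJ)/def2-TZVP the calculation gives -48.7 kcal/mol, 0.3 kcal/mol away, inside the margin.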